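Two substituents stand at the reacting atoms in the reaction as drawn, `FC(F)(F)c1ccc([N:8]=[N+:1]=[N-:3])cc1.COC(=O)O[CH:4]=[CH2:9]>>COC(=O)O[C@@H:4]1[N:3]=[N:1][N:8](c2ccc(C(F)(F)F)cc2)[CH2:9]1`: a benzene ring on N8 of the azide and a methyl carbonate group, attached through one of its oxygens, on C4 of the alkene. The step drawn here, read from left to right, is a 1,3-dipolar cycloaddition of an azide to an alkene.

The azide `[N-:3]=[N+:1]=[N:8]c1ccc(C(F)(F)F)cc1` is a chain of three nitrogens. N8 carries the benzene ring, which bears a trifluoromethyl group para to N8. N1 stands in the middle of the chain with a formal positive charge, and N3 is the terminal atom, with a formal negative charge and N1 as its one neighbour. Neither N1 nor N3 carries a substituent. The alkene `[CH2:9]=[CH:4]OC(=O)OC` is a vinyl carbonate. C4 holds one hydrogen and the carbonate oxygen, and the carbonyl carbon of that group also holds a methoxy group. C9 is a methylene end with two hydrogens and C4 as its one heavy neighbour, so the carbonate group sits next to C9 and on C4.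

Two bonds form in this step. N8-C9 is the new bond between the nitrogen that carries the benzene ring and the methylene end. N3-C4 is the new bond between the terminal nitrogen and the carbon that holds the carbonate oxygen. C9-C4 drops to a single bond, and N8-N1 drops to a single bond. N1 and N3 are drawn doubly bonded in the azide and again in the product, and the product `COC(=O)O[C@H]1CN(c2ccc(C(F)(F)F)cc2)N=N1` has no formal charges.

The five-membered ring of the product runs C4, N3, N1, N8, C9 and back to C4. In that ring N8 has three neighbours: N1, C9 and the benzene ring. C4 has four: N3, C9, the carbonate oxygen and its hydrogen, and it is drawn as a stereocentre of one configuration. C9 is a ring methylene between N8 and C4, and it separates the two substituted ring atoms.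

At the saddle point of the step, the reacting atoms N8, N1, N3, C4 and C9 form a ring of five atoms. How far a bond has come means the share that it has made of its change in Wiberg bond order between the path's two ends; energies are electronic, at B3LYP-D3(BJ)/def2-SVP, in the gas phase, counted from the complex of the two partners. 20.6 kcal/mol is the barrier, -22.6 kcal/mol the reaction energy. The saddle point has N8-C9 at 2.12 Å (bond order 0.34) and N3-C4 at 2.13 Å (bond order 0.36). On the mean the two forming bonds have come 36% of their way at the saddle point; the 434 steps of its class computed alike show a median of 35%, eight of ten between 26% and 39%: this step lies inside that span. These steps split at their median reaction energy, -21.0 kcal/mol: the more downhill half has its saddle points at a median of 34%, the other half at 37%: in this class the bonds have come less far at the saddle points of the more downhill steps; this step is of the more downhill half. Its class beside two others computed alike, in the order of their median reaction energies; each gives that median and the median of how far the bonds have come at the saddle points: a 1,3-dipolar cycloaddition of a nitrone to an alkyne, 223 steps: -43.3 kcal/mol, 31%; this step's class, 434 steps: -21.0 kcal/mol, 35%; a [2+2] cycloreversion of a cyclobutanone to a ketene and an alkene, 32 steps: +22.7 kcal/mol, 52%.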